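The forecaster pictured a cycloaddition, with a four-carbon chain adding across the double bond of the second molecule. Partner A is `C/[CH:2]=[CH:7]/[CH:6]=[CH:5]/OC`, which bears C2, C5, C6 and C7, and partner B is `C/[CH:9]=[CH:8]/[N+](=O)[O-]`, which bears C8 and C9. In the drawn structures the methoxy group stands on C5 and the nitro group on C8, while C2 and C9 each carry a methyl group. The bonds C2-C9 and C5-C8 form, C6-C7 rises to a double bond, and C2-C7, C5-C6 and C8-C9 each drop to a single bond.

The forecaster reasoned that the methoxy group on C5 would push electron density into the chain of partner A. The forecaster mistakenly reasoned that the nitro group on C8 would make C8 the more electrophilic end of partner B, though in a nitroalkene that end is the far carbon, here C9. C5-C8 was expected to carry the bulk of the bonding at the transition state. The forecaster mistakenly reasoned that C2 and C9 would be unactivated (in fact the methoxy group activates C2 and the nitro group activates C9), and it concluded that C2-C9 should stay long. A good match between the partners should also give an early transition state. The forecaster reasoned that joining two molecules would cost entropy, and it concluded that the barrier in free energy should stand well above the electronic one.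

In the calculation, the path runs in one stage. The transition state is endo, with the reacting atoms in a ring of six atoms. The optimised structure has C5-C8 at 2.52 Å at the transition state. The forecast of 2.05 Å for C5-C8 came out 0.47 Å too short. At the opposite end of the ring stands C2-C9 at 2.02 Å. The forecast of 2.62 Å for C2-C9 came out 0.60 Å too long. The finished ring has C2-C9 at 1.56 Å at the product end of the path and C5-C8 at 1.55 Å.

How far has the bonding come at the saddle point? Here bond orders are Wiberg bond orders in the IAO basis and charges are IAO charges, at B3LYP-D3(BJ)/def2-SVP. The two new bonds show a bond order of 0.51 for C2-C9 at the transition state and a bond order of 0.19 for C5-C8. Along the chain of partner A the computed values are a bond order of 1.35 for C2-C7, a bond order of 1.41 for C7-C6 and a bond order of 1.43 for C6-C5. Partner B contributes a bond order of 1.35 for C9-C8. C2-C9 has covered 51% of the way to its product bond order, and C5-C8 has covered 19% of the way to its product bond order. The two forming bonds have made 35% of their change in bond order on average. The blind forecast that the transition state would be early holds: the saddle point is early.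

The separated molecules offer the HOMO of partner A at -5.5 eV at B3LYP-D3(BJ)/def2-SVP and the LUMO of partner B at -2.4 eV at B3LYP-D3(BJ)/def2-SVP. Of the two possible orbital pairings, the gap from the HOMO of partner B to the LUMO of partner A at B3LYP-D3(BJ)/def2-SVP, 7.7 eV, is larger than the gap from the HOMO of partner A to the LUMO of partner B at B3LYP-D3(BJ)/def2-SVP, 3.1 eV.

The energies come next. The level is PBE0-D3(BJ)/def2-TZVP//B3LYP-D3(BJ)/def2-SVP in the gas phase and the energies are given in free energy (harmonic, 1 M), unless something else is named; a barrier is counted from the separated molecules. Reaching the saddle-point geometry requires distortion of both molecules, and the electronic distortion energy of partner A at B3LYP-D3(BJ)/def2-SVP in the gas phase, 21.2 kcal/mol, is larger than that of partner B, 16.6 kcal/mol. Against this cost stands an electronic interaction energy of -30.5 kcal/mol between the two distorted partners at the transition state at B3LYP-D3(BJ)/def2-SVP in the gas phase. The overall step comes to a -21.9 kcal/mol reaction energy in free energy (harmonic, 1 M) between the separate, relaxed molecules of the two sides at PBE0-D3(BJ)/def2-TZVP//B3LYP-D3(BJ)/def2-SVP in the gas phase. The calculation gives a 7.4 kcal/mol barrier in electronic energy above the separated molecules at B3LYP-D3(BJ)/def2-SVP in the gas phase. The step then faces a 24.7 kcal/mol barrier in free energy (harmonic, 1 M) above the separated molecules at PBE0-D3(BJ)/def2-TZVP//B3LYP-D3(BJ)/def2-SVP in the gas phase. The blind forecast of 23.0 kcal/mol for the barrier in free energy (harmonic, 1 M) above the separated molecules at PBE0-D3(BJ)/def2-TZVP//B3LYP-D3(BJ)/def2-SVP in the gas phase came out 1.7 kcal/mol too low, which counts as a hit.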